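How far along its path does the saddle point of this step lie, and where does that place it among steps of its kind?

Let us start with what the drawing shows: `Brc1ccc(/[CH:3]=[CH:6]\[O:2][CH2:7][C:4]#[CH:1])cc1>>Brc1ccc([C@@H:3]([CH:1]=[C:4]=[CH2:7])[CH:6]=[O:2])cc1`. On the left, C3 carries one hydrogen and a para-bromophenyl group, and it is double-bonded to C6. C6 carries one hydrogen and the oxygen O2, and this makes C3 and C6 the two carbons of an enol ether, with the aryl group on the carbon that bears no oxygen. The bromine sits on the benzene ring, para to the bond to C3, and no bond to it changes. O2 joins C6 to C7, a methylene carbon. C7 is bonded to C4, which carries no hydrogen, and C4 is triple-bonded to C1, the alkyne end, which carries one hydrogen.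

As drawn, from left to right, this step is a propargyl Claisen-type [3,3]-sigmatropic rearrangement to an allene.

Now follow the atoms along the chain, reading the two sides of the drawing against each other. One molecule goes in and one comes out. C3-C1 forms, joining the carbon that bears the aryl group to the alkyne end. O2-C7 breaks, and this cuts the ether link. Four other bonds in the chain change their order. C6-O2 rises to a double bond, and O2 becomes the oxygen of an aldehyde group on C6. C3-C6 drops to a single bond. C7-C4 rises to a double bond. C4-C1 goes from triple, as drawn, to double. C4 now holds double bonds to both C1 and C7, which makes the allene, with C7 as its methylene end and C1 attached to C3. In the product, C3 carries four different groups: hydrogen, the para-bromophenyl group, the aldehyde carbon C6 and the allene carbon C1. At the saddle point, the reacting atoms C3, C6, O2, C7, C4 and C1 form a ring of six atoms. The two bonds to watch along the path are C3-C1 and O2-C7.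

Counted from the minimum at the reactant end of the path, the energies are electronic, at B3LYP-D3(BJ)/def2-SVP in the gas phase; how far a bond has come is measured by the share made of its change in Wiberg bond order from end to end of the path. The step has a barrier of 27.7 kcal/mol and a reaction energy of -18.4 kcal/mol. The saddle point has C3-C1 at 2.36 Å (bond order 0.25) and O2-C7 at 1.92 Å (bond order 0.43). 40%: so far, on the mean, the two forming and breaking bonds have come at the saddle point; over 190 steps of the class, computed alike, the median is 38%, and the middle eight tenths run from 35% to 41%: this step lies at the upper edge of that span, within a point of its end. These steps split at their median reaction energy, -24.2 kcal/mol: the more downhill half has its saddle points at a median of 37%, the other half at 40%: in this class the bonds have come less far at the saddle points of the more downhill steps; this step is of the less downhill half. Its class beside two others computed alike, in the order of their median reaction energies; each gives that median and the median of how far the bonds have come at the saddle points: 32 steps of the kind a 1,3-dipolar cycloaddition of a nitrile ylide to a nitrile: -57.0 kcal/mol, 23%; this step's own class, 190 steps: -24.2 kcal/mol, 38%; 701 steps of the kind an electrocyclic ring opening of a cyclobutenone to a vinylketene: -1.1 kcal/mol, 59%. Within 3 points of the median of this step's class: there lie eight of ten or more of its steps, and so much a next step of the class has to allow for; less far the more downhill that next step is.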